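`CCC[C:9]1=[CH:7][CH2:2][O:6][S@@:8](=O)[CH2:3]1`

The bonds of this step all change in a ring of six atoms: C9, C7, C2, O6, S8 and C3, taken in turn, with C3 joined back to C9. The ring holds one carbon-carbon double bond, between C9 and C7. A propyl chain hangs on C9, S8 carries an extra oxygen outside the ring, and O6 links S8 to the methylene carbon C2. The other methylene carbon, C3, is bonded to both S8 and C9. The step as drawn runs `CCC[C:9]1=[CH:7][CH2:2][O:6][S@@:8](=O)[CH2:3]1>>CCC[C:9]([CH:7]=[CH2:2])=[CH2:3].O=[S:8]=[O:6]`. The step drawn here, read from left to right, is a retro-hetero-Diels-Alder loss of sulfur dioxide from a sultine to a diene.

Going by the drawing, two bonds break: C3-S8 and C2-O6. Those are the two links that tie the sulfur unit to the carbon chain. With both gone, S8 and its two oxygens leave as `O=[S:8]=[O:6]`, and the four carbons C2, C7, C9 and C3 remain as the diene `[CH2:2]=[CH:7][C:9](=[CH2:3])CCC`, with the propyl chain still on C9. The drawing also gives the changes in the carbon chain. C9-C7 drops to a single bond. C3-C9 rises to a double bond, and C7-C2 rises to a double bond. On the sulfur side, O6-S8 rises to a double bond.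

Two ground rules come in here. What follows is electronic energy at B3LYP-D3(BJ)/def2-SVP in the gas phase wherever nothing else is named, with each barrier counted from the minimum at the reactant end of the path. Also, by bond order is meant the Wiberg bond order in the IAO basis.

Now walk the path, keeping an eye on C3-S8 and C2-O6, the two bonds that have to break. In the calculation, at 1% of the stretch of the path in which the bonds change the electronic energy at B3LYP-D3(BJ)/def2-SVP in the gas phase is 2.5 kcal/mol above the minimum at the reactant end of the path, with C3-S8 at 2.00 Å (bond order 0.74), C2-O6 at 1.47 Å (0.89).

Where does the transition state lie? The transition state comes at 41% of the stretch of the path in which the bonds change.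

How far have the bond changes come by then? Judged by how far the bond changes have come at the transition state, 55% on average (under 40% early, over 60% late), the transition state is central; the per cent of the stretch says where it lies on the way, which is another measure. Along the path the bonds change in one stage.

What a chemist wants next is the price of the step. How high is the climb? The calculation gives a barrier in electronic energy above the minimum at the reactant end of the path at B3LYP-D3(BJ)/def2-SVP in the gas phase that comes to 17.4 kcal/mol, and alongside it stands a barrier in electronic energy above the minimum at the reactant end of the path at ωB97M-V/def2-TZVP//B3LYP-D3(BJ)/def2-SVP in the gas phase that comes to 23.1 kcal/mol.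

Stay with C3-S8 and C2-O6 for one more look. On the computed path, at 75% of the stretch of the path in which the bonds change the electronic energy at B3LYP-D3(BJ)/def2-SVP in the gas phase is 12.1 kcal/mol above the minimum at the reactant end of the path, with C3-S8 at 2.54 Å (bond order 0.19), C2-O6 at 2.41 Å (0.10).

The point at 75% of that stretch is not the path's end: its energy stands 4.8 kcal/mol above the minimum at the product end of the path. The step carries a reaction energy of 7.3 kcal/mol in electronic energy between the minima at the two ends of the path at B3LYP-D3(BJ)/def2-SVP in the gas phase. The path computed for this step runs through the exo saddle point.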